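On seeing `O=C1CC[N+:4](=[CH2:7])[N-:9]1.CS(=O)(=O)[C:5](C)=[CH2:3]>>CS(=O)(=O)[C@@:5]1(C)[CH2:7][N:4]2CCC(=O)[N:9]2[CH2:3]1`, the forecaster reasoned that the sulfonyl group would pull electron density out of the alkene. As drawn, from left to right, this step is a 1,3-dipolar cycloaddition of an azomethine imine to an alkene. Partner A is `[CH2:7]=[N+:4]1CCC(=O)[N-:9]1`, which bears N4, C7 and N9, and partner B is `[CH2:3]=[C:5](C)S(C)(=O)=O`, which bears C3 and C5.

Start with what the drawing shows. Partner A is a five-membered ring with a carbonyl group in it. N9 stands next to the carbonyl carbon and carries the formal minus, while N4 carries the formal plus and a double bond to the methylene carbon C7. In partner B, C5 carries the methylsulfonyl group and a methyl group, and C3 is a bare methylene end. To reach the product, C7-C5 forms and N9-C3 forms. C7-N4 drops to a single bond, and so does C5-C3. A second ring closes through C7, C5, C3, N9 and N4, and C5 ends up as a carbon with four groups on it and no hydrogen.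

The forecaster reasoned that C3 would be the carbon most open to a nucleophile. It reasoned that N9 would be the nucleophilic end of the dipole and C7 the electrophilic end. From there it expected N9-C3 to be the tighter of the two forming bonds at the transition state, with the nitrogen reaching an open methylene end. It expected C7-C5 to stay longer, at a carbon that has to bring both of its groups into the approach. As for the cost, the forecaster thought that the electronic complementarity of the partners should keep the step affordable. It reasoned that two molecules drawn into one ordered transition state should still pay an entropic price. Both forming bonds should stay long at the transition state, and the partners should bend only a little, so the forecaster concluded that the transition state would come early on the path.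

Now to the calculation. Along the path the bonds change in one stage, through a saddle point with a single imaginary frequency of 374i cm-1.

How far apart are the reacting atoms at that point? Starting at the nitrogen end, the optimised structure has N9-C3 measuring 2.04 Å at the transition state. The forecast of 2.10 Å for N9-C3 was 0.06 Å too long, which counts as a hit.

At the carbon that carries the sulfonyl group, the same structure has C7-C5 measuring 2.23 Å. Turning to that bond's verdict, the forecast of 2.35 Å for C7-C5 was 0.12 Å too long, which counts as a hit.

Distance is one measure of progress, and bonding is another. By bond order is meant the Wiberg bond order in the IAO basis, by charge the IAO charge, at B3LYP-D3(BJ)/def2-SVP. The two new bonds stand at a bond order of 0.44 for N9-C3 at the transition state and a bond order of 0.36 for C7-C5. The other two bonds in play show a bond order of 1.40 for C7-N4 and a bond order of 1.42 for C5-C3. N9-C3 has made 42% of its change in bond order, and C7-C5 has made 36% of its change in bond order. The two forming bonds have made 39% of their change in bond order on average. Taking the new bonds as a pair, the calculation arrives at a synchronicity of 0.92 at the transition state. The blind forecast that the transition state would be early holds: the transition state is early.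

What passes between the two molecules on the way there? Partner A has given up 0.11 e of charge at the transition state, and partner B has taken up 0.11 e of charge at the transition state. For the orbitals of the separate molecules, the gap from the HOMO of partner A to the LUMO of partner B at B3LYP-D3(BJ)/def2-SVP, 5.2 eV, is smaller than the gap from the HOMO of partner B to the LUMO of partner A at B3LYP-D3(BJ)/def2-SVP, 6.0 eV.

That leaves the energies, and a word on how they are counted: unless something else is named, an energy here is a free energy (low modes after Grimme, 1 M) at ωB97M-V/def2-TZVP on geometries from B3LYP-D3(BJ)/def2-SVP in the gas phase and a barrier is counted from the complex of the two partners. Bending each molecule into its saddle-point shape has a price. The electronic distortion energy of partner A at B3LYP-D3(BJ)/def2-SVP in the gas phase, 12.8 kcal/mol, and that of partner B, 13.5 kcal/mol, are about the same. On the other side of the ledger stands an electronic interaction energy of -32.0 kcal/mol between the two distorted partners at the transition state at B3LYP-D3(BJ)/def2-SVP in the gas phase. For the whole step, from one end of the path to the other, the calculation arrives at a reaction energy of -28.7 kcal/mol at ωB97M-V/def2-TZVP//B3LYP-D3(BJ)/def2-SVP in the gas phase, in free energy (low modes after Grimme, 1 M), between the minima at the two ends of the path.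

How high is the climb itself? Level after level on the same structures (the saddle point and the minima on both sides, from B3LYP-D3(BJ)/def2-SVP), the barrier in free energy (low modes after Grimme, 1 M) above the complex of the two partners in the gas phase reads 13.0 kcal/mol at B3LYP-D3(BJ)/def2-SVP, 13.1 kcal/mol at B3LYP-D3(BJ)/6-31G(d), 16.2 kcal/mol at B3LYP-D3(BJ)/def2-TZVP, 16.8 kcal/mol at M06-2X/def2-TZVP and 15.3 kcal/mol at ωB97M-V/def2-TZVP. The blind forecast of 23.0 kcal/mol for the barrier in free energy (low modes after Grimme, 1 M) above the complex of the two partners at ωB97M-V/def2-TZVP//B3LYP-D3(BJ)/def2-SVP in the gas phase was 7.7 kcal/mol too high.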